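Where on its path does the saddle point of this step lie, and how does that place it among the steps of its class?

Let us begin at the reactant end of the path, before any bond has started to change, with the reaction as drawn: `CN=[C:3]=[N:5]C.O=[N+]([O-])c1cccc([C:8](=[O:9])[OH:4])c1>>C/N=[C:3](/[NH:5]C)[O:9][C:8](c1cccc([N+](=O)[O-])c1)=[O:4]`. The step drawn here, read from left to right, is an addition of a carboxylic acid to a carbodiimide over a ring of six, giving the O-acylisourea.

Take the two molecules one at a time. The carbodiimide, `CN=[C:3]=[N:5]C`, has a central carbon, C3, with a double bond to each of two nitrogens. One nitrogen is N5, the other carries no label, and each bears one methyl group. C3 carries nothing beyond those two nitrogens. The carboxylic acid, `O=[N+]([O-])c1cccc([C:8](=[O:9])[OH:4])c1`, is a benzoic acid. Its carboxyl carbon, C8, carries the carbonyl oxygen O9, the hydroxyl oxygen O4 and the benzene ring, and H4 sits on O4. The benzene ring bears a nitro group in the meta position relative to the ring carbon that holds C8.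

Now read across to the product, `C/N=[C:3](/[NH:5]C)[O:9][C:8](=[O:4])c1cccc([N+](=O)[O-])c1`. H4 has moved from oxygen to nitrogen: O4-H4 breaks and N5-H4 forms. O9 has become attached to C3, so C3-O9 forms. The drawing also changes bonds next to these: N5-C3 drops to a single bond, O9-C8 drops to a single bond, and C8-O4 rises to a double bond. The two oxygens of the acid have traded roles. O9 began as the carbonyl oxygen and now links C3 to C8, while O4 began with H4 on it and is now the carbonyl oxygen.

Next, look at what each reacting atom carries in the product. C3 holds O9, N5 and the unlabelled nitrogen, which keeps its methyl group and its double bond to C3. N5 holds its methyl group and the former H4. C8 holds O9, O4 and the benzene ring, and the nitro group stays on that ring.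

Follow the labels round once: N5 to H4, H4 to O4, O4 to C8, C8 to O9, O9 to C3, C3 to N5. Each of these links is a bond named above, and this is the step as drawn from one end of its path to the other.

Counted from the complex of the two partners, the energies are electronic, at B3LYP-D3(BJ)/def2-SVP in the gas phase; how far a bond has come is measured by the share made of its change in Wiberg bond order from end to end of the path. The barrier comes to 13.2 kcal/mol, the reaction energy to -5.5 kcal/mol. The saddle point in numbers: N5-H4 1.12 Å (bond order 0.61), C3-O9 2.13 Å (bond order 0.20) and O4-H4 1.42 Å (bond order 0.26). At the saddle point the three forming and breaking bonds have come 52% of their way on the mean; its class, 47 steps computed alike, has a median of 48%, with eight of ten from 43% to 51%: this step lies at the upper edge of that span, within a point of its end. Halved at the median of their reaction energies, -5.9 kcal/mol, these steps show a median of 47% at the saddle points of the more downhill half and of 50% in the other half: in this class the bonds have come less far at the saddle points of the more downhill steps; this step is of the less downhill half. Beside two other classes computed alike, from the most downhill on, each with its median reaction energy and the median of how far the bonds have come at its saddle points: a 1,5-electrocyclisation of a C-vinyl nitrile ylide, 73 steps: -42.9 kcal/mol, 25%; a 1,3-dipolar cycloaddition of an azimine to an alkene, 227 steps: -29.2 kcal/mol, 38%; this step's class, 47 steps: -5.9 kcal/mol, 48%. Within 5 points of the median of this step's class: there lie eight of ten or more of its steps, and so much a next step of the class has to allow for; less far the more downhill that next step is.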